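`O=[c:3]1[o:8][n:6][c:5](-[c:2]2ccc(C(F)(F)F)o2)[o:1]1>>O=[C:3]=[O:8].FC(F)(F)c1cc[c:2]([N:6]=[C:5]=[O:1])o1`

`Cc1cc[c:2](-[c:5]2[n:6][o:8][c:3](=O)[o:1]2)o1>>Cc1cc[c:2]([N:6]=[C:5]=[O:1])o1.O=[C:3]=[O:8]`

The two reactions shown share their class: either one, taken from left to right as drawn, is a loss of carbon dioxide from a dioxazolone to an isocyanate (the Lossen type).

Single change between the two: the trifluoromethyl member has a trifluoromethyl group on the furan ring at the place where the methyl member has a methyl group. Left-hand side, in each member: one molecule, with a five-membered dioxazolone ring made of C3, O8, N6, C5 and O1. C3 also carries an oxygen outside the ring, and C5 is joined to the furan carbon C2. Right-hand side, in each member: two molecules, carbon dioxide and a furan with an isocyanate on C2. The carbon dioxide holds C3, O8 and the oxygen that stood outside the ring; the isocyanate chain runs C2, N6, C5, O1.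

The bond changes are the same in both members. New on the right-hand side: C2-N6 forms. Gone from the left-hand side: C2-C5 breaks, N6-O8 breaks and C3-O1 breaks. Two more changes on the right-hand side: C5-O1 rises to a double bond, and O8-C3 rises to a double bond.

Now the changed group. It stands on the furan carbon bonded to the ring oxygen, and that ring oxygen is bonded to C2. On both sides the group stands off the reacting atoms: its own carbon lies three bonds from C2, by way of the ring carbon that carries it and the ring oxygen.

Reactants and products keep the structures optimised at B3LYP-D3(BJ)/def2-SVP, where their harmonic frequencies are computed as well; neither the level nor the medium changes: each number is a reaction energy at B3LYP-D3(BJ)/def2-SVP in the gas phase; a difference of 1.0 kcal/mol or less is too close to call; above that, the lower reaction energy is the more negative or less positive one; either member's reaction energy is a difference between the separate, relaxed molecules of the two sides: right-hand side less left-hand side; the conditions behind a free energy are an ideal gas at 1 atm for each molecule, and 298.15 K; two product molecules have more free motion than the one reactant had, and only the free energy counts that gain of entropy. For the reaction energy in electronic energy the calculation returns -45.2 kcal/mol for the trifluoromethyl member and -42.1 kcal/mol for the methyl member, so that the trifluoromethyl member lies 3.1 kcal/mol lower. The reaction energies in free energy are -59.1 kcal/mol (the trifluoromethyl member) and -56.0 kcal/mol (the methyl member): a difference of 3.1 kcal/mol, and the trifluoromethyl member lies lower. The difference, the methyl member's reaction energy less the trifluoromethyl member's, is itself a reaction energy: that of a formal exchange, the methyl member's reaction run forwards and the trifluoromethyl member's run backwards. As the kind of energy changes, the trifluoromethyl member's reaction energy shifts by -13.9 kcal/mol, the methyl member's by -13.9 kcal/mol: the difference stays at +3.1 kcal/mol, the same to the tenth. Within the class (269 counted pairs from 190 reactions), the median sizes are 14.1 kcal/mol for the shift of a reaction energy and 0.3 kcal/mol for the change of a difference; in eight pairs out of ten the change stays at 0.6 kcal/mol or less; for the 104 pairs that can be ranked in electronic energy, the ranking in free energy is the same in 93, reversed in none and too close to call in 11; this pair was itself counted for the class. Looking ahead to the next pair of this class, the difference in electronic energy is kept as the estimate in free energy, with 0.6 kcal/mol either way covering eight cases out of ten; the lower member stays the lower in 93 of 104 pairs that can be ranked; one reaction energy alone shifts by 14.1 kcal/mol in the median, at least double the 0.3 kcal/mol of a difference; the accuracy of the harmonic treatment is not what these counts test. The rule holds exactly here: the difference is the same to the tenth at both settings; the ranking is the same both times: the trifluoromethyl member lies lower in electronic energy and in free energy.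

How often such an estimate holds was counted on some computed cases of the class; for further cases it may hold less often.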